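Note to self: start at the reactant end of the path, where every bond is still as drawn, and write the whole step down: `c1coc(C2CC[C:9](=[O+:5][O-:3])[CH2:4]C2)c1>>c1coc([C@H]2CC[C:9]([O:5][OH:3])=[CH:4]C2)c1`. On the left is a six-membered carbon ring. C9 is one ring member, and the ring carbon across from it bears a furan ring. C9 has a double bond to O5, O5 has a single bond to O3, and the formal charges are plus on O5 and minus on O3. C4 is the ring carbon next to C9. It holds two hydrogens, and H4 is one of them. On the right, the former H4 stands on O3, the chain from C9 runs through O5 to O3 with single bonds and no formal charges, and C4 and C9 share a double bond. The carbon that bears the furan ring is drawn with a defined configuration on the right and with none on the left. Reading the two sides against each other: H4-O3 forms and H4-C4 breaks. C9-O5 drops to a single bond, and C4-C9 rises to a double bond. The furan ring stays as drawn on both sides.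

As drawn, from left to right, this step is a 1,4-shift of a hydrogen from the syn alkyl group of a carbonyl oxide to its end oxygen.

Things to pin down for later use: the height of the climb and the place of its top. Here the level is B3LYP-D3(BJ)/def2-SVP in the gas phase, energies are told in electronic energy and a barrier is measured from the minimum at the reactant end of the path, save where something else is named. Bond orders are Wiberg bond orders in the IAO basis. The path runs in one stage.

Look at H4-O3 and H4-C4 partway up the climb. At 26% of the stretch of the path in which the bonds change, the electronic energy at B3LYP-D3(BJ)/def2-SVP in the gas phase is 13.6 kcal/mol above the minimum at the reactant end of the path, with H4-O3 at 1.52 Å (bond order 0.23), H4-C4 at 1.23 Å (0.65).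

Where does the transition state lie? The transition state comes at 35% of the stretch of the path in which the bonds change. How high is it? The calculation gives a barrier of 15.7 kcal/mol in electronic energy above the minimum at the reactant end of the path at B3LYP-D3(BJ)/def2-SVP in the gas phase. Right beside it stands a barrier of 15.3 kcal/mol in electronic energy above the minimum at the reactant end of the path at ωB97M-V/def2-TZVP//B3LYP-D3(BJ)/def2-SVP in the gas phase. Is this transition state early, central or late? Early or late is judged here by the bond orders: on average the two forming and breaking bonds have come 43% of their way at the transition state (early under 40%, late over 60%), which makes it central; the place on the way, in per cent of the stretch, is a second measure.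

Now the same two bonds, H4-O3 and H4-C4, on the far side of the saddle point. At 97% of the stretch of the path in which the bonds change, the electronic energy at B3LYP-D3(BJ)/def2-SVP in the gas phase is 9.0 kcal/mol below the minimum at the reactant end of the path, with H4-O3 at 0.98 Å (bond order 0.81), H4-C4 at 2.03 Å (0.04).

At 97% of that stretch the path is not yet at its end: the energy there lies 8.1 kcal/mol above the minimum at the product end of the path. The step as a whole has a reaction energy that comes to -17.1 kcal/mol in electronic energy between the minima at the two ends of the path at B3LYP-D3(BJ)/def2-SVP in the gas phase.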